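Notes to self on one substitution step. What the forecaster could see: the structures, the bonds that change, the level and the medium. What it could not see: any number from the calculation. The step as drawn:

`c1ccnc2cnn(Cc3onc(n3)[C@@H]3[C@@H]4[C@H]3CN(C4)c3c[c:2](ccn3)[Cl:1])c(c21)=O.[O-:4][c:3]1ccccc1>>[O:4]([c:2]1ccnc(c1)N1C[C@H]2[C@H]([C@@H]2c2noc(Cn3c(=O)c4c(nccc4)cn3)n2)C1)[c:3]1ccccc1.[Cl-:1]`

The change drawn is an attack by an anionic nucleophile on an aromatic carbon that carries a halogen.

Reading the drawing first. Cl1 sits on C2, in a six-membered ring with one ring nitrogen. The phenoxide carries its formal negative charge on O4, and O4 is bonded to C3. C2-O4 forms and C2-Cl1 breaks. In the drawn product O4 bridges C2 and C3, and chloride stands apart as the second product.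

Now the forecast, from structures alone. The forecaster reasoned that negative charge from the attack could flow onto the ring nitrogen para to C2. It thought the saturated amino group next to that nitrogen would lower the electrophilicity of C2. The forecaster judged phenoxide a weak nucleophile that would gain little from the new bond. The barrier should reflect that poor nucleophile and the deactivated ring, partly offset by the para nitrogen. The forecaster expected chloride to leave easily and pictured a single transition state with tetrahedral character at C2. There the carbon-oxygen bond should be largely formed but clearly stretched. The forecaster expected C2-Cl1 to be clearly elongated from its normal value.

On to the calculation.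

The source of coordinates and energies is a neural network potential, OrbMol v2.

The scale is gas-phase electronic energy, from the complex of the two partners, unless noted.

The height of the step comes first, and the calculation puts it at a barrier of 22.5 kcal/mol. The blind guess of 20.0 kcal/mol for the barrier turned out 2.5 kcal/mol too low. The path was traced from a single initial conformer.

For the energy balance of the step, the computed value is a reaction energy of -13.1 kcal/mol from the first minimum to the last, the products staying together as one complex.

Next, the saddle point itself. GFN2-xTB provided the Wiberg bond orders and the charges. Around O4 the computed structure has a C2-O4 bond order of 0.48 at the saddle point and a C3-O4 bond order of 1.18. The bond to chlorine there comes with a C2-Cl1 bond order of 0.87.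

Then the distances, taking the new bond first. The saddle point has a C2-O4 distance of 1.79 Å at the transition state. The forecast of 1.85 Å for C2-O4 came out 0.06 Å too long. For comparison, the product has a C2-O4 length of 1.37 Å at the product end of the path.

Last, the bond to chlorine, which shows C2-Cl1 measuring 1.74 Å at the reactant end of the path and C2-Cl1 at 1.81 Å in the transition state. The guess of 2.10 Å for C2-Cl1 proved 0.29 Å too long. The potential was trained to match ωB97M-V/def2-TZVPD. One shift fitted to DFT on like steps lowered the energy of the saddle point by three tenths of a kcal/mol.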